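Notes for later, on what somebody could work out before any calculation. The forecaster could see the structures, the bonds that change, the level, the medium and what was being asked. It saw no energy, no length and no charge from the calculation.

The step as drawn: `CCC[C:3]#[N+:8][S-:9].CS[C:1](C)=[CH2:7]>>CCC[C:3]1=[N:8][S:9][CH2:7][C@@:1]1(C)SC`.

The step drawn here, read from left to right, is a 1,3-dipolar cycloaddition of a nitrile sulfide to an alkene.

Partner A is `CCC[C:3]#[N+:8][S-:9]`, which bears C3, N8 and S9, and partner B is `[CH2:7]=[C:1](C)SC`, which bears C1 and C7.

Reading the left side first: C3 carries the propyl group and is drawn with a triple bond to N8, and N8 is joined to S9. C1 carries a methyl group and a methylthio group, and it is drawn with a double bond to the methylene carbon C7. On the right, C3-C1 forms and S9-C7 forms, so a ring closes. The product is drawn with a five-membered ring. C1-C7 drops to a single bond. C3-N8, drawn triple on the left, is drawn double on the right. C1 now bears four carbon or sulfur neighbours, with C3 and C7 among them.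

Now the forecast. The forecaster reasoned that C3 was the electrophilic end of the dipole and S9 the nucleophilic end. It thought that the sulfur donor made C7 the electron-rich end of the alkene. The forecaster concluded that the pairing drawn here was mismatched, because the electrophilic C3 would prefer C7. It argued that a quaternary carbon had to be built at C1 while the propyl group on C3 approached. Both effects should push the barrier above that of a well-matched addition. The forecaster judged nitrile sulfides to be reactive dipoles with a small frontier gap, and it reasoned that this would work against those two effects. The forecaster concluded on one figure for the barrier from those opposing arguments.

C3-C1 was expected to stay long at the transition state, and S9-C7 should stand at a comparable separation. The forecaster reasoned that the step was strongly exothermic, which should put the transition state early, with both forming bonds still distant from their final lengths.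

Now the calculation. Ground rule for these notes: what follows is electronic energy at PBE0-D3(BJ)/def2-TZVP on geometries from B3LYP-D3(BJ)/def2-SVP in the gas phase wherever nothing else is named, with each barrier counted from the separated molecules. Along the path the bonds change in one stage.

How high is the climb? One figure for it is a barrier of 5.3 kcal/mol in electronic energy above the separated molecules at B3LYP-D3(BJ)/def2-SVP in the gas phase. The second figure is a barrier of 7.7 kcal/mol in electronic energy above the separated molecules at PBE0-D3(BJ)/def2-TZVP//B3LYP-D3(BJ)/def2-SVP in the gas phase. The blind forecast of 14.0 kcal/mol for the barrier in electronic energy above the separated molecules at PBE0-D3(BJ)/def2-TZVP//B3LYP-D3(BJ)/def2-SVP in the gas phase came out 6.3 kcal/mol too high.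

What does reaching that point cost each molecule? The electronic distortion energy of partner B at B3LYP-D3(BJ)/def2-SVP in the gas phase, 9.7 kcal/mol, is smaller than that of partner A, 15.5 kcal/mol. The two distorted partners meet with an electronic interaction energy of -19.8 kcal/mol between the two distorted partners at the transition state at B3LYP-D3(BJ)/def2-SVP in the gas phase. For the whole step, the calculation has a -50.2 kcal/mol reaction energy in electronic energy between the separate, relaxed molecules of the two sides at PBE0-D3(BJ)/def2-TZVP//B3LYP-D3(BJ)/def2-SVP in the gas phase.

On to geometry. For scale, the product closes with C3-C1 at 1.54 Å at the product end of the path and S9-C7 at 1.84 Å. The optimised saddle point has C3-C1 at 2.28 Å at the transition state. The forecast of 2.35 Å for C3-C1 came out 0.07 Å too long, which counts as a hit. The sulfur side of the same structure has S9-C7 at 2.63 Å. The forecast of 2.45 Å for S9-C7 came out 0.18 Å too short.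

Last come the electrons, and a note on terms: charges are IAO charges and bond orders are Wiberg bond orders in the IAO basis, at B3LYP-D3(BJ)/def2-SVP. Charge does move between the molecules: partner A has given up 0.06 e of charge at the transition state, and partner B has taken up 0.06 e of charge at the transition state. The forming bonds show a bond order of 0.28 for C3-C1 at the transition state and a bond order of 0.32 for S9-C7. The drawn multiple bonds show a bond order of 2.18 for C3-N8 and a bond order of 1.59 for C1-C7. C3-C1 has covered 29% of the way to its product bond order, and S9-C7 has covered 32% of the way to its product bond order. On average the two forming bonds stand at 30% of their change in bond order. As for its place along the path, the blind forecast that the transition state would be early holds: the transition state is early.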